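The bonds to be made and broken can be named from the labels of `C[N+:4](C)([O-:5])[CH2:8][CH2:9]C(F)(F)C(F)(F)F>>C[N:4](C)[OH:5].FC(F)(F)C(F)(F)[CH:9]=[CH2:8]`: H9-O5 has to form, while H9-C9 and C8-N4 have to break. The step drawn here, read from left to right, is a Cope elimination. The reactant `C[N+:4](C)([O-:5])[CH2:8][CH2:9]C(F)(F)C(F)(F)F` is a neutral amine oxide with formal charges on two adjacent atoms: N4 is positive and O5 is negative. Besides O5, N4 bears two methyl groups and the methylene carbon C8. C8 is joined to C9, a second methylene carbon, which holds H9, one further hydrogen and a pentafluoroethyl group attached through its difluoromethylene carbon. The atoms O5, N4, C8, C9 and H9 thus make one unbranched chain, and the oxygen at one end of it takes up the hydrogen at the other. Two molecules result. In the hydroxylamine `C[N:4](C)[OH:5]`, N4 is formally neutral and O5 now bears the former H9. In the alkene `[CH2:8]=[CH:9]C(F)(F)C(F)(F)F`, C9-C8 rises to a double bond, leaving C8 a terminal methylene carbon and C9 a carbon with one hydrogen and the pentafluoroethyl group. The geometries come from B3LYP-D3(BJ)/def2-SVP; the barriers, electronic energies in the gas phase, count from the reactant at its lowest located minimum. At M06-2X/def2-TZVP this step's barrier is 20.0 kcal/mol, at ωB97M-V/def2-TZVP 19.6 kcal/mol: a move by -0.4 kcal/mol. That move has a median of -0.7 kcal/mol in its class (58 steps computed alike) and runs from -1.0 kcal/mol to 0.0 kcal/mol in eight of ten: this step lies inside that span. For a next step of this class computed alike, add the class's median to its barrier at M06-2X/def2-TZVP and allow 0.7 kcal/mol either way for the barrier at ωB97M-V/def2-TZVP: it held in eight of ten or more of these steps. This step's own barriers, 20.0 kcal/mol at M06-2X/def2-TZVP and 19.6 kcal/mol at ωB97M-V/def2-TZVP, differ by 0.4 kcal/mol; the class's median added gives a sum of 19.3 kcal/mol, 0.3 kcal/mol away: within the allowance. This step is itself among the 58 steps counted.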